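The forecaster's first thought went to the step as drawn: `O=C1CC[N+:1](=[CH2:2])[N-:3]1.C=CC[CH:5]=[CH2:9]>>C=CC[C@@H:5]1[N:3]2C(=O)CC[N:1]2[CH2:2][CH2:9]1`.

The step drawn here, read from left to right, is a 1,3-dipolar cycloaddition of an azomethine imine to an alkene.

Partner A is `[CH2:2]=[N+:1]1CCC(=O)[N-:3]1`, which bears N1, C2 and N3, and partner B is `C=CC[CH:5]=[CH2:9]`, which bears C5 and C9.

In the drawing, C2-C9 closes and N3-C5 closes, while C2-N1 drops to a single bond and C9-C5 drops to a single bond. N1 bears the methylene carbon C2 through a double bond and carries the formal positive charge. N3 stands next to it with the formal negative charge and is bonded to the carbonyl carbon of the ring. C5 carries the allyl chain, and C9 is the terminal methylene end of the same double bond. The drawn product has two fused five-membered rings.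

The forecaster reasoned that C2 on the cationic nitrogen was the most electrophilic point of the dipole. It reasoned that C9 was the unsubstituted alkene carbon. Attack through C9 would leave developing positive character on the secondary carbon C5, and that character should be stabilised by the alkyl substituent. The forecaster concluded that C2-C9 should be distinctly shorter at the transition state. N3-C5 between the amide-like anionic nitrogen and the secondary carbon was thought to remain long. The forecaster judged the step strongly exothermic, since two pi bonds were to become two sigma bonds and a ring was to close. The forecaster inferred that the transition state should sit on the early side with both forming bonds still long. The forecaster reasoned that the unsubstituted carbon end of the dipole and the unactivated alkene would give a moderate electronic gap. It argued that loss of translational and rotational freedom would not count in an enthalpy, and that the barrier in enthalpy should therefore be kept down. With that, a forecaster would commit to a figure for the barrier and one for each forming bond.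

The calculation takes up the geometry of the saddle point before anything else. The optimised structure has a C2-C9 distance of 2.13 Å at the transition state. The forecast of 2.20 Å for C2-C9 turned out 0.07 Å too long, which counts as a hit. Nitrogen and carbon meet at an N3-C5 distance of 2.36 Å, and the forecast of 2.50 Å for N3-C5 turned out 0.14 Å too long, which counts as a hit. At the product end of the path the computed structure has a C2-C9 distance of 1.53 Å at the product end of the path and an N3-C5 distance of 1.45 Å.

How far have the bonds come at the saddle point? Charges are IAO charges and bond orders are Wiberg bond orders in the IAO basis, at B3LYP-D3(BJ)/def2-SVP. The computed structure carries a C2-C9 bond order of 0.42 at the transition state and an N3-C5 bond order of 0.26. The two drawn double bonds stand at a C2-N1 bond order of 1.36 and a C9-C5 bond order of 1.52. C2-C9 has covered 42% of the way to its product bond order, and N3-C5 has covered 26% of the way to its product bond order. On average the two forming bonds stand at 34% of their change in bond order. The blind forecast that the transition state would be early holds: the saddle point is early. Along the path the bonds change in one stage.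

Between the partners, partner A has taken up 0.03 e of charge at the transition state, and partner B has given up 0.03 e of charge at the transition state. The orbital levels start from the HOMO of partner A at -6.2 eV at B3LYP-D3(BJ)/def2-SVP and the LUMO of partner A at -1.7 eV at B3LYP-D3(BJ)/def2-SVP. On the other side stand the HOMO of partner B at -7.0 eV at B3LYP-D3(BJ)/def2-SVP and the LUMO of partner B at -0.2 eV at B3LYP-D3(BJ)/def2-SVP. The gap from the HOMO of partner A to the LUMO of partner B at B3LYP-D3(BJ)/def2-SVP, 6.1 eV, is larger than the gap from the HOMO of partner B to the LUMO of partner A at B3LYP-D3(BJ)/def2-SVP, 5.4 eV.

The energies remain. Here, unless something else is named, an energy here is an enthalpy at ωB97M-V/def2-TZVP on geometries from B3LYP-D3(BJ)/def2-SVP in the gas phase and a barrier is counted from the separated molecules. The path computed for this step runs through the endo saddle point, though the exo one is lower in energy. For the step as a whole the calculation assigns a reaction energy of -43.2 kcal/mol in enthalpy between the separate, relaxed molecules of the two sides at ωB97M-V/def2-TZVP//B3LYP-D3(BJ)/def2-SVP in the gas phase. The cost of deforming the partners can be set against what they regain in contact. The 13.5 kcal/mol of electronic energy to distort partner A, the 8.6 kcal/mol of electronic energy to distort partner B and the electronic interaction energy of -18.0 kcal/mol between them add up to the barrier of 4.1 kcal/mol in electronic energy above the separated molecules at B3LYP-D3(BJ)/def2-SVP in the gas phase.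

The climb itself comes next. With the saddle point and the minima on both sides kept as optimised at B3LYP-D3(BJ)/def2-SVP, the barrier in enthalpy above the separated molecules in the gas phase comes to 5.1 kcal/mol at B3LYP-D3(BJ)/def2-SVP, 13.4 kcal/mol at B3LYP/6-31G(d), 9.9 kcal/mol at B3LYP-D3(BJ)/def2-TZVP, 8.9 kcal/mol at M06-2X/6-311+G(d,p) and 10.6 kcal/mol at ωB97M-V/def2-TZVP. The blind forecast of 13.0 kcal/mol for the barrier in enthalpy above the separated molecules at ωB97M-V/def2-TZVP//B3LYP-D3(BJ)/def2-SVP in the gas phase turned out 2.4 kcal/mol too high.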